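The reaction as drawn is `c1ccc([C:8]#[N+:7][S-:6])cc1.C1CC1[C:2]#[CH:3]>>c1ccc(-[c:8]2[n:7][s:6][c:2](C3CC3)[cH:3]2)cc1`. Two bonds have to be made, C8-C3 and S6-C2, and no bond is drawn as breaking. C8-N7 and C3-C2 are drawn as triple bonds on the reactant side, and in the product each of them stands in a ring. C8 carries the phenyl ring and C2 the cyclopropyl group, while S6 bears the formal negative charge and N7 the formal positive one. C8 and S6 are the two ends of a three-atom chain in one partner, and C2 and C3 are the two alkyne carbons of the other. The product as drawn holds a five-membered ring. As drawn, from left to right, this step is a 1,3-dipolar cycloaddition of a nitrile sulfide to an alkyne.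

One saddle point lies between these two ends, and its barrier can be quoted as several different numbers. From which starting point is it counted? How far does it move when the geometries stay and the level of theory changes? What does a continuum solvent do to it?

The setting, unless another is named: electronic energy, ωB97M-V/def2-TZVP//B3LYP-D3(BJ)/def2-SVP, the gas phase, with a barrier measured from the separated molecules. Crossing the saddle point then costs a barrier of 11.7 kcal/mol at ωB97M-V/def2-TZVP//B3LYP-D3(BJ)/def2-SVP in the gas phase, in electronic energy, above the separated molecules. The two partners also form a complex, and this minimum at the reactant end of the path is a starting point of its own. The same saddle point stands at a barrier of 18.9 kcal/mol at ωB97M-V/def2-TZVP//B3LYP-D3(BJ)/def2-SVP in the gas phase, in electronic energy, above the complex of the two partners. How far apart do the two zeros lie at the level of the optimised geometries? Counted from the complex of the two partners the barrier in electronic energy at B3LYP-D3(BJ)/def2-SVP in the gas phase is 8.5 kcal/mol higher than counted from the separated molecules. Keep basis-set superposition in mind: with a double-zeta basis, partners that sit close use each other's basis functions, so the complex and the saddle point both come out a few kcal/mol too low relative to the separated molecules.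

What does each level of theory make of the same saddle point? One set of structures, the saddle point and the minima on both sides as optimised at B3LYP-D3(BJ)/def2-SVP, gives a barrier in electronic energy above the separated molecules in the gas phase of 7.4 kcal/mol at B3LYP-D3(BJ)/def2-SVP, 9.8 kcal/mol at B3LYP-D3(BJ)/def2-TZVP, 11.4 kcal/mol at M06-2X/6-31G(d), 13.5 kcal/mol at M06-2X/def2-TZVP and 11.7 kcal/mol at ωB97M-V/def2-TZVP. From B3LYP-D3(BJ)/def2-SVP to B3LYP-D3(BJ)/def2-TZVP//B3LYP-D3(BJ)/def2-SVP the barrier, counted from the separated molecules, rises by 2.4 kcal/mol; both barriers are in electronic energy in the gas phase. Two further comparisons start from the same reference. From B3LYP-D3(BJ)/def2-SVP to M06-2X/6-31G(d)//B3LYP-D3(BJ)/def2-SVP the barrier, counted from the separated molecules, rises by 4.0 kcal/mol; both barriers are in electronic energy in the gas phase. From B3LYP-D3(BJ)/def2-SVP to M06-2X/def2-TZVP//B3LYP-D3(BJ)/def2-SVP the barrier, counted from the separated molecules, rises by 6.1 kcal/mol; both barriers are in electronic energy in the gas phase.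

The medium comes last, with two solvents, each in two continuum models. Going from the gas phase to a conductor-like polarizable continuum model of acetonitrile at B3LYP-D3(BJ)/def2-SVP, in electronic energy, raises the barrier, counted from the separated molecules, by 2.5 kcal/mol. Going from the gas phase to the SMD (solvation model based on density) continuum model of acetonitrile at B3LYP-D3(BJ)/def2-SVP, in electronic energy, raises the barrier, counted from the separated molecules, by 2.9 kcal/mol. The second solvent receives the same treatment. Going from the gas phase to a conductor-like polarizable continuum model of toluene at B3LYP-D3(BJ)/def2-SVP, in electronic energy, raises the barrier, counted from the separated molecules, by 1.3 kcal/mol. Going from the gas phase to the SMD (solvation model based on density) continuum model of toluene at B3LYP-D3(BJ)/def2-SVP, in electronic energy, raises the barrier, counted from the separated molecules, by 2.3 kcal/mol.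

Beyond the saddle point the path runs to the product, `c1ccc(-c2cc(C3CC3)sn2)cc1`. The step has a reaction energy of -71.3 kcal/mol at B3LYP-D3(BJ)/def2-SVP in the gas phase, in electronic energy, between the minima at the two ends of the path. It closes with a reaction energy of -79.0 kcal/mol at ωB97M-V/def2-TZVP//B3LYP-D3(BJ)/def2-SVP in the gas phase, in electronic energy, between the minima at the two ends of the path.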